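`CS(=O)(=O)/[CH:9]=[CH:10]/C.FC(F)(F)[C:3](=[O:2])[O:5][OH:8]>>CS(=O)(=O)[C@H:9]1[C@H:10](C)[O:8]1.FC(F)(F)[C:3]([OH:2])=[O:5]`

`C/[CH:10]=[CH:9]/CO.FC(F)(F)[C:3](=[O:2])[O:5][OH:8]>>C[C@@H:10]1[C@@H:9](CO)[O:8]1.FC(F)(F)[C:3]([OH:2])=[O:5]`

The two reactions drawn here belong to one class: read from left to right, each is an epoxidation of an alkene by a peracid (the Prilezhaev reaction).

The methylsulfonyl member and the hydroxymethyl member differ in the group on C9 and in nothing else. In the methylsulfonyl member that group is joined to C9 through sulfur, which also bears two oxo oxygens and a methyl group; in the hydroxymethyl member it is joined through a methylene carbon that bears a hydroxyl group. C9 is one of the two alkene carbons, and the other, C10, carries a methyl group in both members. The oxidant is common to both: trifluoroperacetic acid, `[O:2]=[C:3]([O:5][OH:8])C(F)(F)F`, whose peroxy chain runs from the carbonyl carbon C3 through O5 and O8 to H8, with O2 as the carbonyl oxygen.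

Three bonds form: C10-O8, C9-O8 and H8-O2. Two bonds break: O8-O5 and O8-H8. C10-C9 drops to a single bond, C3-O2 drops to a single bond, and O5-C3 rises to a double bond. The changed group stands directly on C9, an atom that gains a bond, and none of the group's own atoms takes part in these changes. The products are trifluoroacetic acid and an epoxide in which O8 bridges C9 and C10. The epoxide is a three-membered ring.

The numbers compared are electronic energies in the gas phase; the two barriers have one kind of zero: the separated molecules; the energies at both levels rest on the geometries optimised at B3LYP-D3(BJ)/def2-SVP; which barrier is the lower is said only for gaps over 1.0 kcal/mol.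

The barriers at M06-2X/def2-TZVP are 24.5 kcal/mol for the methylsulfonyl member and 16.9 kcal/mol for the hydroxymethyl member; the hydroxymethyl member's is the lower by 7.6 kcal/mol.

The methylsulfonyl member's barrier stands at 20.2 kcal/mol and the hydroxymethyl member's at 13.2 kcal/mol at ωB97M-V/def2-TZVP; the gap is 7.0 kcal/mol, and the lower barrier is the hydroxymethyl member's.

The barriers move by -4.3 kcal/mol for the methylsulfonyl member and by -3.7 kcal/mol for the hydroxymethyl member between M06-2X/def2-TZVP and ωB97M-V/def2-TZVP; the gap, the hydroxymethyl member's barrier less the methylsulfonyl member's, goes from -7.6 kcal/mol to -7.0 kcal/mol: a move of 0.6 kcal/mol.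

Across 570 counted pairs of 412 reactions in this class, by size, the median move is 4.1 kcal/mol for a barrier and 0.2 kcal/mol for a gap, and eight gaps of ten move by 0.5 kcal/mol or less; counted over the 443 pairs whose gap is called at M06-2X/def2-TZVP: the same order at ωB97M-V/def2-TZVP in 422, the other order in none, too close to call in 21; this pair is among those counted.

Turning to a further pair of the class, what the gap is at M06-2X/def2-TZVP serves as the estimate at ωB97M-V/def2-TZVP, and 0.5 kcal/mol is what eight of ten keep within; a barrier by itself moves by 4.1 kcal/mol in the median, at least twice as far as a gap (0.2 kcal/mol); what is counted is how the change of level carries through a pair, not the error of either level.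

With 0.6 kcal/mol, the move of this pair's gap lies beyond the 0.5 kcal/mol that eight of ten keep; the hydroxymethyl member has the lower barrier at M06-2X/def2-TZVP and at ωB97M-V/def2-TZVP alike: the order holds.

How often such an estimate holds was counted on some computed cases of the class; for further cases it may hold less often.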